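The forecaster could see the structures, the bonds that change, the method, the medium and the question asked; it could see no number of the calculation. The reaction as drawn is `COCCC[N:7]1CN=C(SCc2ccc(Cl)cc2Cl)NC1.CNC(=O)[CH2:3][Cl:4]>>CNC(=O)[CH2:3][N@@+:7]1(CCCOC)CN=C(SCc2ccc(Cl)cc2Cl)NC1.[Cl-:4]`. In kind, the step is an SN2 attack on an alkyl halide by a tertiary amine. The substrate holds a six-membered ring with three nitrogen atoms. N7 is the ring nitrogen bearing the methoxypropyl chain. C3 is the methylene carbon bonded to Cl4 and to the amide carbonyl carbon. N7-C3 forms and C3-Cl4 breaks. The products are a cation with four carbon substituents on N7 and a chloride ion. We ran OrbMol v2, a neural network potential.

The forecaster reasoned that separating charge without solvent should be poorly rewarded. It expected this to raise the barrier. The forecaster argued that the neighbouring amide carbonyl should make C3 more electrophilic. The forecaster thought that the amide hydrogen on nitrogen or the ring hydrogen on nitrogen could hold the departing chloride close to the forming cation. The large, polarizable substrate should also help to stabilize the developing charges. The forecaster judged that N7 should be somewhat less nucleophilic because its ring methylene is attached to the electron-poor amidine-like nitrogen. The tertiary centre and the entropy cost of tightening the pair should add a little more. The forecaster concluded that these opposing effects should balance in one figure for the free energy barrier. The forecaster expected C3-Cl4 to be stretched well beyond its normal length. The forecaster reasoned that N7-C3 should stay clearly longer than the final bond. The tertiary centre at N7 should keep that distance from being shorter, and the lateness of the ionization should keep it from being much longer.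

Barriers start at the complex of the two partners and are given as gas-phase free energy (Grimme, 1 atm), where nothing else is named. The calculation yields a 33.8 kcal/mol barrier for this step. Only one starting conformer was followed. The blind forecast of 25.0 kcal/mol for the barrier came out 8.8 kcal/mol too low.

The geometry around C3 comes next, with an angle N7-C3-Cl4 of 171° at the transition state. Bond orders (Wiberg) and charges are from GFN2-xTB. The two changing bonds show a bond order of 0.39 for N7-C3 at the transition state and a bond order of 0.45 for C3-Cl4. Across the two partners, the substrate has given up charge at the transition state, and the chloroacetamide has taken up charge at the transition state.

The chloroacetamide has C3-Cl4 measuring 1.79 Å at the reactant end of the path. Against this stands C3-Cl4 measuring 2.39 Å at the transition state. The forecast of 2.40 Å for C3-Cl4 came out 0.01 Å too long, which counts as a hit. The forming bond offers N7-C3 measuring 1.52 Å at the product end of the path, beside N7-C3 measuring 1.97 Å at the transition state. The forecast of 2.00 Å for N7-C3 came out 0.03 Å too long, which counts as a hit. The potential imitates ωB97M-V/def2-TZVPD.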